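`F[C:7]([CH:2]=[CH2:3])=[CH2:1].Fc1cc(F)cc(C[CH:5]=[O:8])c1`

A fluorine sits on C7 of the diene `F[C:7]([CH:2]=[CH2:3])=[CH2:1]`, and C1 and C3 are the two ends of its carbon chain. The aldehyde partner brings C5 and O8 as its carbon-oxygen double bond, with a methylene next to C5. The 3,5-difluorophenyl member uses `Fc1cc(F)cc(C[CH:5]=[O:8])c1`, and the dimethylcarbamoyl member uses `CN(C)C(=O)C[CH:5]=[O:8]`. The one change is the group on that methylene, two bonds away from C5.

For the 3,5-difluorophenyl member the reaction as drawn is `F[C:7]([CH:2]=[CH2:3])=[CH2:1].Fc1cc(F)cc(C[CH:5]=[O:8])c1>>Fc1cc(F)cc(C[C@H:5]2[CH2:3][CH:2]=[C:7](F)[CH2:1][O:8]2)c1`. C3-C5 forms and C1-O8 forms, closing a ring of six atoms. C2-C7 rises to a double bond, while C3-C2, C7-C1 and C5-O8 each drop to a single bond.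

What should a group at that distance do? The forecaster reasoned that both groups could act on C5 only through induction and through space. It thought the barrier should depend on how electrophilic C5 would be and how well weak contacts would hold the transition state together. The forecaster judged the dimethylcarbamoyl group a weak pull on C5. The forecaster pictured the 3,5-difluorophenyl ring lying over the diene and adding a dispersion contact that the small amide could not match. It reasoned that a barrier counted from the separated molecules would take in that contact in full. The forecaster expected the 3,5-difluorophenyl member to have the lower barrier and expected a definite gap between the two.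

Unless something else is named, barriers are counted from the separated molecules and given in electronic energy, in the gas phase, at ωB97M-V/def2-TZVP//B3LYP-D3(BJ)/def2-SVP. The blind forecast that the 3,5-difluorophenyl member would have the lower barrier does not hold: the barrier in electronic energy above the separated molecules at ωB97M-V/def2-TZVP//B3LYP-D3(BJ)/def2-SVP in the gas phase for the 3,5-difluorophenyl member, 27.7 kcal/mol, is higher than that for the dimethylcarbamoyl member, 26.5 kcal/mol. On the size of the gap, the blind forecast of 1.2 kcal/mol for the gap by which the 3,5-difluorophenyl member would lie below the other, both barriers taken in electronic energy above the separated molecules at ωB97M-V/def2-TZVP//B3LYP-D3(BJ)/def2-SVP in the gas phase, came out 2.4 kcal/mol too large.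

From one member to the other, the barrier in electronic energy above the separated molecules at ωB97M-V/def2-TZVP//B3LYP-D3(BJ)/def2-SVP in the gas phase of the 3,5-difluorophenyl member lies 1.2 kcal/mol above that of the dimethylcarbamoyl member.

What do the two transition states look like? In each member the reacting atoms form a ring of six atoms, and the shape is exo. The changed group stands two bonds from C5. The bond to ask about next is C3-C5, then C1-O8, and then the charges on the atoms they join. The charges are IAO charges and the bond orders are of Wiberg's kind, in the IAO basis, at B3LYP-D3(BJ)/def2-SVP. The two members are about the same in the mean share of their change in bond order that the two forming bonds have made, the charge on C3, the charge on C1, the charge on C5, the charge on O8 and the synchronicity, all at the transition state. The transition state is central in both members.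

Where does the step end? Each member closes to its own ring, with the fluorine still on C7. The energy of the whole step comes next: the reaction energy in electronic energy between the separate, relaxed molecules of the two sides at ωB97M-V/def2-TZVP//B3LYP-D3(BJ)/def2-SVP in the gas phase for the dimethylcarbamoyl member, -26.8 kcal/mol, and that for the 3,5-difluorophenyl member, -27.7 kcal/mol, are about the same.

The same two transition states give one more pair of barriers: the barrier in electronic energy above the separated molecules at B3LYP-D3(BJ)/def2-SVP in the gas phase for the 3,5-difluorophenyl member, 21.6 kcal/mol, is higher than that for the dimethylcarbamoyl member, 19.8 kcal/mol.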